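`O=[C:7]1[CH2:8][C@@:2](c2c(F)c(F)c(F)c(F)c2F)(C(F)(F)F)[O:9]1`

Bonds to track: C8-C7 and C2-O9, plus C8-C2 and O9-C7, all four of them in one ring of the reactant. The reaction as drawn: `O=[C:7]1[CH2:8][C@@:2](c2c(F)c(F)c(F)c(F)c2F)(C(F)(F)F)[O:9]1>>O=[C:7]=[O:9].Fc1c(F)c(F)c([C:2](C(F)(F)F)=[CH2:8])c(F)c1F`. The step drawn here, read from left to right, is a loss of carbon dioxide from a beta-lactone ([2+2] cycloreversion to an alkene).

Notes on the reactant, atom by atom. The four-atom ring runs C7, C8, C2, O9 and closes back onto C7. C7 is the carbonyl carbon: it has a double bond to an oxygen that carries no label, and single bonds to C8 and O9. C8 is a methylene carbon, with two hydrogens and no other substituent. O9 is the ring oxygen, bonded to C7 and C2. C2 is a quaternary carbon and a stereocentre as drawn: besides C8 and O9 it carries a pentafluorophenyl group and a trifluoromethyl group, both joined through carbon. The aryl group has fluorine on all five of its free positions.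

Now the changes. Two bonds break, C8-C7 and C2-O9, and these two share no atom. C8-C2 rises to a double bond. O9-C7 rises to a double bond. No new connection between atoms appears anywhere, since both of these pairs are already bonded in the ring. The bonds from C2 to its two fluorinated groups stay as drawn, and so do the two bonds to hydrogen on C8.

Two molecules come out. C7 now bears two doubly bonded oxygens, O9 and the unlabelled one, and nothing else: that is the carbon dioxide. The other is an alkene, with a methylene end at C8 and both fluorinated groups on C2, which is no longer a stereocentre.

B3LYP-D3(BJ)/def2-SVP for energies, geometries and harmonic frequencies alike, an ideal gas at 298.15 K and 1 atm; in this class one molecule passes through the saddle point, and barriers count from the reactant at its lowest located minimum. The Gibbs free energy of activation is the electronic barrier plus the changes in zero-point energy and thermal enthalpy, plus the entropy term, which is minus the temperature times the change in entropy. In electronic energy 41.6 kcal/mol, in free energy 39.4 kcal/mol: this reaction's correction comes to -2.2 kcal/mol. One molecule keeps its translation and nearly all its rotation: the entropy term alone comes to -0.1 kcal/mol. In the 170 reactions counted for this class the median correction is -2.9 kcal/mol, four in five from -3.4 kcal/mol to -2.3 kcal/mol; here it lies over that range. Taking 2.9 kcal/mol off the electronic barrier of each of these reactions gave the one in free energy to within 0.6 kcal/mol in at least four cases in five: the margin to keep. For this reaction the median correction gives 38.7 kcal/mol, the computed barrier 39.4 kcal/mol: a gap of 0.7 kcal/mol, outside the margin. This step's electronic barrier is better taken from ωB97M-V/def2-TZVP, which on the same geometries gives 49.9 kcal/mol.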